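In `C=[C:4]=[CH:7][C:6](=[O:2])[O:5]O>>C=[C:4]([O:5]O)[CH:7]=[C:6]=[O:2]` the bond to make is O5-C4 and the bond to break is C6-O5. The steps of one class all share one pattern of changing bonds between the same elements; in this step a carbon-oxygen bond forms, a carbon-oxygen bond breaks, a carbon-carbon single bond becomes a double bond and a carbon-carbon double bond becomes a single bond; the members are steps that start from one molecule, taken from two public data sets and computed anew. In the steps of one class the same bonds change and the same ones share an atom; the members have at most 10 non-hydrogen atoms.

The reactant is a peroxy acid built on an allene. The allene runs from a methylene end through C4, which bears no hydrogen, to C7, which bears one hydrogen. C7 is joined to the carbonyl carbon C6. C6 holds O2 by a double bond and O5 by a single bond, and O5 carries the terminal oxygen of the peroxy group, which holds the hydrogen. C4 and C6 are both bonded to C7, so O5 changes from one neighbour of C7 to the other. In the same step C7-C4 drops to a single bond and C6-C7 rises to a double bond. At the saddle point C4, C7, C6 and O5 form a ring of four atoms, and O2 lies outside it. The product is a ketene, with C6 as its central carbon between C7 and O2, and C4 now bears the hydroperoxide group through O5, next to its double bond to the methylene end.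

B3LYP-D3(BJ)/def2-SVP for energies, geometries and harmonic frequencies alike, an ideal gas at 298.15 K and 1 atm; in this class one molecule passes through the saddle point, and barriers count from the minimum at the reactant end of the path. The Gibbs free energy of activation is the electronic barrier plus the changes in zero-point energy and thermal enthalpy, plus the entropy term, which is minus the temperature times the change in entropy. In free energy the barrier of this step reads 42.5 kcal/mol, in electronic energy 43.5 kcal/mol: they differ by the correction, -1.0 kcal/mol. 284 of this class's steps give a median correction of -2.2 kcal/mol; their middle four fifths span -3.3 kcal/mol to -0.7 kcal/mol; the step told here lies inside that range. An estimate for a further step of the class: its electronic barrier with 2.2 kcal/mol taken off, give or take 1.5 kcal/mol; at least four counted steps in five bear that out. On this step the rule predicts 41.3 kcal/mol, the calculation finds 42.5 kcal/mol, 1.2 kcal/mol away, inside the margin.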